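Start with the bonds that have to be made and broken: which are they in `C[Se@@:8]([CH2:3][C:4](Cc1ccccc1)=[CH2:5])=[O:6]>>C[Se:8][O:6][CH2:5][C:4](Cc1ccccc1)=[CH2:3]`? The step drawn here, read from left to right, is a [2,3]-sigmatropic rearrangement of an allylic sulfoxide or selenoxide (the Mislow-Evans type). You need one new bond, C5-O6, and you lose one, C3-Se8. What is the molecule on the left? It is a selenoxide: Se8 carries a methyl group, the oxygen O6 on a double bond, and the methylene carbon C3. From C3 you walk to C4, and C4 carries a benzyl group and a double bond to the terminal methylene carbon C5. And the molecule on the right? You now have an allyl selenenate ester, in which O6 stands between Se8 and C5, and Se8 has only the methyl group and O6 as partners. What can you read off the other bonds? C4-C3 rises to a double bond, and C5-C4 drops to a single bond. Se8-O6 drops to a single bond too. C3 is now the terminal methylene carbon, and C5 is a methylene carbon bearing oxygen. Look at selenium once more: the left side is drawn with a defined configuration at Se8, and the right side carries no such mark.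

Electronic energies in the gas phase are used throughout; a reaction energy is the difference between the reactant and the product, each at its lowest located minimum; one set of geometries, optimised at B3LYP-D3(BJ)/def2-SVP, serves both levels. This step's reaction energy is -14.3 kcal/mol at B3LYP-D3(BJ)/def2-SVP and -8.4 kcal/mol at B3LYP-D3(BJ)/def2-TZVP: a shift of +5.9 kcal/mol. In this class, with 191 steps counted, the median shift is +11.6 kcal/mol, with eight of ten between +6.4 kcal/mol and +13.1 kcal/mol; this step, one of those counted, lies under that span. As to a further step of the class, its reaction energy at B3LYP-D3(BJ)/def2-SVP plus 11.6 kcal/mol stands for the one at B3LYP-D3(BJ)/def2-TZVP, allowing 5.2 kcal/mol, as far as that span reaches from the median; that margin is on the change of level alone. This step by the rule: -14.3 kcal/mol plus 11.6 kcal/mol comes to -2.7 kcal/mol; the value computed at B3LYP-D3(BJ)/def2-TZVP is -8.4 kcal/mol, a gap of 5.7 kcal/mol, outside the margin; the rule aside, 5.9 kcal/mol separates the value at B3LYP-D3(BJ)/def2-SVP from the value at B3LYP-D3(BJ)/def2-TZVP.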